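Start with what the drawing gives you: `CC(C)(C)[C:9](=[CH2:4])[N-:3][N+:1]#[C:7]C>>CC(C)(C)[C:9]1=[N:3][N:1]=[C:7](C)[CH2:4]1`. On C9 sit a tert-butyl group and the methylene end C4. C7, at the other end of the chain, carries a methyl group. Between C9 and C7 stand N3, with a formal negative charge, and N1, with a formal positive charge.

What has to happen to these atoms? C7-C4 is the new bond. C9-C4 drops to a single bond, N1-C7 drops from a triple to a double bond, and N3-C9 rises to a double bond. The product as drawn holds a five-membered ring. As drawn, from left to right, this step is a 1,5-electrocyclisation of an N-vinyl nitrile imine.

So how high is the barrier? And when you quote it, which kind of energy do you mean, and from which point are you counting?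

Energies are given in electronic energy at ωB97M-V/def2-TZVP//B3LYP-D3(BJ)/def2-SVP in the gas phase, unless something else is named, and a barrier is counted from the reactant at its lowest located minimum. Begin with the bare electronic energy: the calculation finds a 14.6 kcal/mol barrier in electronic energy above the reactant at its lowest located minimum at ωB97M-V/def2-TZVP//B3LYP-D3(BJ)/def2-SVP in the gas phase.

Zero-point energy is the vibrational energy that a molecule holds even in its lowest vibrational state. Add it, and you have a 13.9 kcal/mol barrier in electronic energy with zero-point energy above the reactant at its lowest located minimum at ωB97M-V/def2-TZVP//B3LYP-D3(BJ)/def2-SVP in the gas phase. Move on to enthalpy, and you reach a 13.2 kcal/mol barrier in enthalpy above the reactant at its lowest located minimum at ωB97M-V/def2-TZVP//B3LYP-D3(BJ)/def2-SVP in the gas phase. Going from electronic energy to enthalpy at B3LYP-D3(BJ)/def2-SVP in the gas phase lowers the barrier, counted from the reactant at its lowest located minimum, by 1.4 kcal/mol.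

What about free energy? Here you meet a 15.3 kcal/mol barrier in free energy (harmonic, 1 atm) above the reactant at its lowest located minimum at ωB97M-V/def2-TZVP//B3LYP-D3(BJ)/def2-SVP in the gas phase. Now treat the low modes after Grimme, and you arrive at a 14.8 kcal/mol barrier in free energy (low modes after Grimme, 1 atm) above the reactant at its lowest located minimum at ωB97M-V/def2-TZVP//B3LYP-D3(BJ)/def2-SVP in the gas phase. Switch the standard state on the harmonic value, and you get a 15.3 kcal/mol barrier in free energy (harmonic, 1 M) above the reactant at its lowest located minimum at ωB97M-V/def2-TZVP//B3LYP-D3(BJ)/def2-SVP in the gas phase. The same switch on the Grimme value brings you to a 14.8 kcal/mol barrier in free energy (low modes after Grimme, 1 M) above the reactant at its lowest located minimum at ωB97M-V/def2-TZVP//B3LYP-D3(BJ)/def2-SVP in the gas phase.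

And the starting point of the count? Start it where the path itself starts, and you have a 14.7 kcal/mol barrier in electronic energy above the minimum at the reactant end of the path at ωB97M-V/def2-TZVP//B3LYP-D3(BJ)/def2-SVP in the gas phase.

Where does the step lead? The ring closure has a -40.2 kcal/mol reaction energy in electronic energy between the minima at the two ends of the path at B3LYP-D3(BJ)/def2-SVP in the gas phase. The step shows a -51.4 kcal/mol reaction energy in electronic energy between the minima at the two ends of the path at ωB97M-V/def2-TZVP//B3LYP-D3(BJ)/def2-SVP in the gas phase.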